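`Brc1ccc[n:6][c:5]1[N:1]=[N+:9]=[N-:2]`

The azide group sits on C5, directly beside the ring nitrogen N6, and a bromine atom occupies the other carbon neighbour of C5. The step as drawn is `Brc1ccc[n:6][c:5]1[N:1]=[N+:9]=[N-:2]>>Brc1ccc[n:6]2[n:2][n:9][n:1][c:5]12`. As drawn, from left to right, this step is an azide-tetrazole ring closure. The new bond N6-N2 joins the end of the azide to the ring nitrogen. The product has a five-membered ring fused to the six-membered ring.

The forecaster reasoned that N2 must point toward N6 for the closure, and mistakenly held that this arrangement would cost something through repulsion between the lone pairs on N1 and N6, a repulsion that is in fact greater in the opposite arrangement. The forecaster argued that the bromine would hinder the opposite arrangement, so the reacting geometry should lie close to the lowest minimum. It expected the remaining climb to come from bending the azide out of linearity and from disturbing the pyridine ring. The forecaster expected the closed form to benefit from a second ring and from neutral bonds in place of the charge-separated azide. The forecaster reasoned that the pyridine ring would give up some of its own stabilisation and that repulsion between nitrogen lone pairs would grow. The forecaster argued that the bromine would drain density from N6 and slightly disfavour the closed form. The forecaster concluded that the two forms should be nearly balanced, with the closed form the lower.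

Barriers are counted from the reactant at its lowest located minimum; unless something else is named they are given in electronic energy, in the gas phase, at ωB97M-V/def2-TZVP//B3LYP-D3(BJ)/def2-SVP. The calculation finds a barrier in electronic energy above the reactant at its lowest located minimum at ωB97M-V/def2-TZVP//B3LYP-D3(BJ)/def2-SVP in the gas phase that comes to 20.4 kcal/mol. On the height of the climb, the blind forecast of 23.0 kcal/mol for the barrier in electronic energy above the reactant at its lowest located minimum at ωB97M-V/def2-TZVP//B3LYP-D3(BJ)/def2-SVP in the gas phase was 2.6 kcal/mol too high.

Zero-point energy enters next, with a barrier in electronic energy with zero-point energy above the reactant at its lowest located minimum at ωB97M-V/def2-TZVP//B3LYP-D3(BJ)/def2-SVP in the gas phase that comes to 19.8 kcal/mol. Going from electronic energy to electronic energy with zero-point energy at B3LYP-D3(BJ)/def2-SVP in the gas phase moves the barrier, counted from the reactant at its lowest located minimum, by 0.5 kcal/mol, which counts as about the same. Enthalpy comes as a barrier in enthalpy above the reactant at its lowest located minimum at ωB97M-V/def2-TZVP//B3LYP-D3(BJ)/def2-SVP in the gas phase that comes to 19.2 kcal/mol. Going from electronic energy to enthalpy at B3LYP-D3(BJ)/def2-SVP in the gas phase lowers the barrier, counted from the reactant at its lowest located minimum, by 1.1 kcal/mol. The free energy appears as a barrier in free energy (harmonic, 1 atm) above the reactant at its lowest located minimum at ωB97M-V/def2-TZVP//B3LYP-D3(BJ)/def2-SVP in the gas phase that comes to 20.7 kcal/mol. The treatment of the low modes brings a barrier in free energy (low modes after Grimme, 1 atm) above the reactant at its lowest located minimum at ωB97M-V/def2-TZVP//B3LYP-D3(BJ)/def2-SVP in the gas phase that comes to 20.5 kcal/mol.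

The standard state of a free energy names the reference concentration of each species, a fixed amount per litre for a dissolved species, where a gas is referred to a fixed pressure. The harmonic treatment then brings a barrier in free energy (harmonic, 1 M) above the reactant at its lowest located minimum at ωB97M-V/def2-TZVP//B3LYP-D3(BJ)/def2-SVP in the gas phase that comes to 20.7 kcal/mol. The low-mode treatment brings a barrier in free energy (low modes after Grimme, 1 M) above the reactant at its lowest located minimum at ωB97M-V/def2-TZVP//B3LYP-D3(BJ)/def2-SVP in the gas phase that comes to 20.5 kcal/mol.

The path closes with a reaction energy in electronic energy between the minima at the two ends of the path at B3LYP-D3(BJ)/def2-SVP in the gas phase that comes to 2.2 kcal/mol. The same path shows a reaction energy in electronic energy between the minima at the two ends of the path at ωB97M-V/def2-TZVP//B3LYP-D3(BJ)/def2-SVP in the gas phase that comes to -3.7 kcal/mol. The two sides have a reaction energy in electronic energy between the separate, relaxed molecules of the two sides at ωB97M-V/def2-TZVP//B3LYP-D3(BJ)/def2-SVP in the gas phase that comes to -3.7 kcal/mol. The blind forecast of -2.0 kcal/mol for the reaction energy in electronic energy between the separate, relaxed molecules of the two sides at ωB97M-V/def2-TZVP//B3LYP-D3(BJ)/def2-SVP in the gas phase was 1.7 kcal/mol too high, which counts as a hit.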